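The question is which bonds change in the step `C#[C:4][C:5](C)=O.C=[CH:2][NH2:3]>>C[C:5](=O)[NH2:3].C#[C:4][CH:2]=C` and what barrier it carries. Two bonds must form, C4-C2 and C5-N3, and two must break, C5-C4 and N3-C2. What is called its class here: steps of two public data sets, computed anew, whose bonds form, break and change in order between the same elements and in the same pattern as this one's.

One molecule is methyl ethynyl ketone, `C#[C:4][C:5](C)=O`. Its carbonyl carbon C5 carries a methyl group and the oxygen, and its single bond to C4 joins it to the carbon-carbon triple bond. C4 is the inner end of that triple bond, and the outer end carries a hydrogen. The other molecule is vinylamine, `C=[CH:2][NH2:3]`. In it C2 is the inner carbon of the carbon-carbon double bond: it bears one hydrogen, the methylene end and the amino nitrogen N3, which carries two hydrogens.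

All four bonds that change are single bonds as drawn. The triple bond, the double bond and the carbon-oxygen bond of the carbonyl group stand in the products as they stand in the reactants, and no hydrogen changes its atom. At the saddle point C4, C2, N3 and C5 form a ring of four atoms, with C2 between C4 and N3, and C5 between N3 and C4. In the products C5 bears N3 in place of C4, which gives acetamide, `C[C:5]([NH2:3])=O`, and C2 bears C4 in place of N3, which gives vinylacetylene, `C#CC=C`.

On geometries from B3LYP-D3(BJ)/def2-SVP throughout: electronic energies in the gas phase, with barriers from the separated molecules. This step's barrier is 71.2 kcal/mol at B3LYP/def2-SVP and 64.4 kcal/mol at B3LYP-D3(BJ)/def2-SVP: it moves by -6.8 kcal/mol. In its class, 34 steps computed alike, the same change comes to -8.1 kcal/mol in the median and to between -9.6 kcal/mol and -6.8 kcal/mol in eight of ten: this step lies at the upper edge of that span. In eight of ten or more of these steps the class's median, added to the barrier at B3LYP/def2-SVP, gave the barrier at B3LYP-D3(BJ)/def2-SVP to within 1.5 kcal/mol: on a next step of the class computed alike allow for that much. This step's own sum, 63.1 kcal/mol, misses its barrier at B3LYP-D3(BJ)/def2-SVP by 1.3 kcal/mol: within the allowance; with nothing added the two barriers lie 6.8 kcal/mol apart; this step is one of the 34 steps counted.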